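`CC[C:5]#[N+:1][O-:8].CO/[CH:6]=[CH:2]/C=O`

Let us draw the ring of atoms in which the bonds change. It has five members: C5, N1 and O8 come from one molecule, C2 and C6 from the other. The three-atom partner is `CC[C:5]#[N+:1][O-:8]`, with an ethyl group on C5, a formal positive charge on N1 and a formal negative charge on O8. The two-atom partner is `CO/[CH:6]=[CH:2]/C=O`, where C6 carries the methoxy group and C2 carries the aldehyde group. The product we are heading for is `CC[C:5]1=[N:1][O:8][C@H:6](OC)[C@H:2]1C=O`.

Now we mark the changes on the board. C5-C2 forms and O8-C6 forms, and with these two new bonds the ring closes. Inside the ring, C5-N1 drops to a double bond from the triple bond as drawn, and C2-C6 drops to a single bond. The ethyl, methoxy and aldehyde groups stay where they are, as spectators on the ring carbons.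

What do we want to know? How long are the two new contacts at the reactant end of the path, and what does the energy read there? Where along the path does the transition state come? How high is the barrier? And where do the two bonds and the energy stand at the product end?

Two conventions go in the corner of the board. For the bonds, by bond order is meant the Wiberg bond order in the IAO basis, by charge the IAO charge. For the energies, energies are given in electronic energy at B3LYP-D3(BJ)/def2-SVP in the gas phase, unless something else is named, and a barrier is counted from the complex of the two partners.

We start at the reactant end and look at the two gaps that have to close, carbon to carbon on one side of the ring and oxygen to carbon on the other. In the calculation, 2% into the stretch of the path in which the bonds change, the electronic energy at B3LYP-D3(BJ)/def2-SVP in the gas phase stands at 8.5 kcal/mol above the complex of the two partners; C5-C2 is 2.57 Å long (bond order 0.05), O8-C6 is 2.53 Å long (0.07).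

Next we ask for the top of the profile. As for its place, the transition state comes at 34% of the stretch of the path in which the bonds change. Judged by how far the bond changes have come, the transition state is early. The computed profile shows a 15.4 kcal/mol barrier in electronic energy above the complex of the two partners at B3LYP-D3(BJ)/def2-SVP in the gas phase. On the same geometries, the second treatment yields a 17.4 kcal/mol barrier in electronic energy above the complex of the two partners at ωB97M-V/def2-TZVP//B3LYP-D3(BJ)/def2-SVP in the gas phase.

Does anything interrupt the way from here to the product? According to the computed path, the path has a single stage.

We can also mark where each new bond reaches its midpoint. On the carbon-carbon side, C5-C2 is half changed at 47% of the stretch of the path in which the bonds change. On the oxygen-carbon side, O8-C6 is half changed at 59% of that stretch.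

That leaves the product end. There we look once again at the same two contacts, now as ring bonds of the five-membered heterocycle, and at the energy beside them. At this end of the path, 99% into the stretch of the path in which the bonds change, the electronic energy at B3LYP-D3(BJ)/def2-SVP in the gas phase stands at 22.4 kcal/mol below the complex of the two partners; C5-C2 is 1.55 Å long (bond order 0.94), O8-C6 is 1.55 Å long (0.83).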